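What can I read off the drawing of this step, and how do I get from there to its reaction energy?

Look at what sits on the reacting atoms in the drawing, `C1C[N+:7]([O-:4])=[CH:3]C1.C[N:2]=[CH2:1]>>C[N:2]1[C@H:3]2CCC[N:7]2[O:4][CH2:1]1`.

As drawn, from left to right, this step is a 1,3-dipolar cycloaddition of a nitrone to an imine.

On the left stand two molecules. One is a five-membered ring of four carbons and N7; N7 bears a formal positive charge, O4 a formal negative charge, and C3, double-bonded to N7, carries one hydrogen and has a ring methylene beside it. The other is an imine: C1 is a methylene end, double-bonded to N2, and N2 carries a methyl group. On the right stands one molecule with two fused five-membered rings and no formal charges. The new bonds are C3-N2 and O4-C1. C3-N7 drops to a single bond, and N2-C1 drops to a single bond. No pair of labelled atoms loses its bond altogether. The new ring holds N2, C3, N7, O4 and C1, and it shares C3-N7 with the old ring. C3 is now a stereocentre, drawn with one fixed configuration.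

Each reaction energy is the difference between the separate, relaxed molecules of the two sides: what the product side has, less what the reactant side has; in this class two molecules become one; energies, geometries and harmonic frequencies alike come from B3LYP-D3(BJ)/def2-SVP, gas phase; free energies are for ideal gases at 298.15 K, each species at 1 atm.

This step's reaction energy: -23.3 kcal/mol in electronic energy, -5.3 kcal/mol in free energy; the correction is +18.0 kcal/mol.

By itself the entropy term is +14.6 kcal/mol: of two molecules' translation and rotation only one molecule's is left in the product; beside the entropy term stands +3.4 kcal/mol of zero-point energy and thermal enthalpy.

For the 22,021 computed steps of whatever class in which two molecules become one, the largest with 28 non-hydrogen atoms, the median correction is +18.1 kcal/mol, four in five from +16.1 kcal/mol to +19.7 kcal/mol; for a step whose class is not counted, that gives: electronic reaction energy plus 18.1 kcal/mol, margin 2.0 kcal/mol. The margin is too narrow for some kinds of joining, though, whose correction is only about 15 kcal/mol.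

Narrowed to this class (73 counted steps) the median correction is +17.6 kcal/mol and four in five fall between +17.0 kcal/mol and +18.6 kcal/mol; the step told here stands inside that range.

The class's rule gives a further step's reaction energy in free energy as its electronic reaction energy plus 17.6 kcal/mol, give or take 1.0 kcal/mol, that range's farthest reach from its median; a margin here is on the correction alone, not on the reaction energy's own accuracy.

For this step the count of molecules alone leads to -5.2 kcal/mol, the calculation to -5.3 kcal/mol: a gap of 0.1 kcal/mol, inside the count's margin of 2.0 kcal/mol.

With the class's median instead, -23.3 kcal/mol plus 17.6 kcal/mol makes -5.7 kcal/mol, 0.4 kcal/mol away from the computed -5.3 kcal/mol, inside the class's margin of 1.0 kcal/mol; the nearer estimate is the coarser one.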